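How high is the barrier of the step `C=C/[C:1](c1ccoc1)=[CH:3]\[CH:5]=[CH:6]/[CH3:7]>>C=C[C@@H:1](c1ccoc1)/[CH:3]=[CH:5]\[CH:6]=[CH2:7]`, and how far does that number differ from level to level?

The bond H7-C1 has to form and the bond H7-C7 has to break. H7 leaves the methyl carbon C7 at the end of the chain and arrives on C1, the carbon that carries the vinyl group and the furan ring. The chain between them rearranges: C3-C1 drops to a single bond, C6-C5 drops to a single bond, C5-C3 rises to a double bond and C7-C6 rises to a double bond. The step drawn here, read from left to right, is a [1,5]-sigmatropic hydrogen shift.

The saddle point of this step and the minima on both sides were optimised at B3LYP-D3(BJ)/def2-SVP, and each other level named below is a single point on those geometries. Two questions stay open. How high does the saddle point stand above the reactant at each level? And by how much, and in which direction, does each level differ from the level of the geometry?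

The level is B3LYP-D3(BJ)/def2-SVP in the gas phase, the energies are given in electronic energy and a barrier is counted from the reactant at its lowest located minimum, unless something else is named. On that footing the step has a barrier of 41.2 kcal/mol at B3LYP-D3(BJ)/def2-SVP in the gas phase, in electronic energy, above the reactant at its lowest located minimum.

A single point on those structures gives a barrier of 45.6 kcal/mol at B3LYP/6-31G(d)//B3LYP-D3(BJ)/def2-SVP in the gas phase, in electronic energy, above the reactant at its lowest located minimum. Staying on the basis set of the geometry, a change of functional gives a barrier of 39.4 kcal/mol at PBE0-D3(BJ)/def2-SVP//B3LYP-D3(BJ)/def2-SVP in the gas phase, in electronic energy, above the reactant at its lowest located minimum. Another functional on that basis set comes out with a barrier of 42.0 kcal/mol at ωB97X-D/def2-SVP//B3LYP-D3(BJ)/def2-SVP in the gas phase, in electronic energy, above the reactant at its lowest located minimum. The last two levels share a basis set of their own, and the first of them gives a barrier of 43.4 kcal/mol at M06-2X/def2-TZVP//B3LYP-D3(BJ)/def2-SVP in the gas phase, in electronic energy, above the reactant at its lowest located minimum. The second of them yields a barrier of 42.8 kcal/mol at ωB97M-V/def2-TZVP//B3LYP-D3(BJ)/def2-SVP in the gas phase, in electronic energy, above the reactant at its lowest located minimum.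

What separates the two ends of the step? The level of the geometry gives an 11.5 kcal/mol reaction energy at B3LYP-D3(BJ)/def2-SVP in the gas phase, in electronic energy, between the reactant and the product, each at its lowest located minimum. The first three single points give a 12.4 kcal/mol reaction energy at B3LYP/6-31G(d)//B3LYP-D3(BJ)/def2-SVP in the gas phase, in electronic energy, between the reactant and the product, each at its lowest located minimum, an 11.6 kcal/mol reaction energy at PBE0-D3(BJ)/def2-SVP//B3LYP-D3(BJ)/def2-SVP in the gas phase, in electronic energy, between the reactant and the product, each at its lowest located minimum and a 9.4 kcal/mol reaction energy at ωB97X-D/def2-SVP//B3LYP-D3(BJ)/def2-SVP in the gas phase, in electronic energy, between the reactant and the product, each at its lowest located minimum. The remaining two give a 9.0 kcal/mol reaction energy at M06-2X/def2-TZVP//B3LYP-D3(BJ)/def2-SVP in the gas phase, in electronic energy, between the reactant and the product, each at its lowest located minimum and a 7.5 kcal/mol reaction energy at ωB97M-V/def2-TZVP//B3LYP-D3(BJ)/def2-SVP in the gas phase, in electronic energy, between the reactant and the product, each at its lowest located minimum.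

How far does each barrier lie from the value at the level of the geometry? Taking the levels in the same order, in electronic energy in the gas phase, the change from B3LYP-D3(BJ)/def2-SVP to B3LYP/6-31G(d)//B3LYP-D3(BJ)/def2-SVP raises the barrier, counted from the reactant at its lowest located minimum, by 4.4 kcal/mol. For the second of them, in electronic energy in the gas phase, the change from B3LYP-D3(BJ)/def2-SVP to PBE0-D3(BJ)/def2-SVP//B3LYP-D3(BJ)/def2-SVP lowers the barrier, counted from the reactant at its lowest located minimum, by 1.8 kcal/mol. With the third, in electronic energy in the gas phase, the change from B3LYP-D3(BJ)/def2-SVP to ωB97X-D/def2-SVP//B3LYP-D3(BJ)/def2-SVP moves the barrier, counted from the reactant at its lowest located minimum, by 0.8 kcal/mol: the two values count as about the same. For the fourth, in electronic energy in the gas phase, the change from B3LYP-D3(BJ)/def2-SVP to M06-2X/def2-TZVP//B3LYP-D3(BJ)/def2-SVP raises the barrier, counted from the reactant at its lowest located minimum, by 2.2 kcal/mol. And for the fifth, in electronic energy in the gas phase, the change from B3LYP-D3(BJ)/def2-SVP to ωB97M-V/def2-TZVP//B3LYP-D3(BJ)/def2-SVP raises the barrier, counted from the reactant at its lowest located minimum, by 1.6 kcal/mol.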